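On the left of `CC[C:3](=[C:2]=[O:5])[C:10](C)=[O:9].C[C:1]#[CH:8]>>CC[c:3]1[c:2](=[O:5])[c:1](C)[cH:8][o:9][c:10]1C` an ethyl group sits on C3, whose two neighbours are the ketene carbon C2, double-bonded to O5, and the carbonyl carbon C10. C10 bears a methyl group and is double-bonded to O9. In the second molecule C1 and C8 are joined by a triple bond, with a methyl group on C1 and a hydrogen on C8.

As drawn, from left to right, this step is a [4+2] cycloaddition of an alpha-oxoketene with an alkyne to a 4H-pyran-4-one.

The bonds that form as drawn are O9-C8 and C2-C1, so C8 ends up on the oxygen and C1 on the ketene carbon. The ring of the drawn product has six atoms. The carbonyl oxygen O5 stays outside that ring.

From these structures the forecaster reasoned that the ketene carbon C2 would be the natural point of contact. It expected the alkyne to give its electrons to C2, and it expected O9 to close onto C8 only later. The forecaster concluded that C2-C1 would form ahead of O9-C8. The forecaster reasoned that the electron flow would not stop at a zwitterion, and it expected a single stage with one transition state. The forecaster judged alkynes to be sluggish partners and the placing of the methyl group on C1 to be electronically uncomfortable, and it expected both to push the barrier up. The forecaster reasoned that the strong pull toward the product would keep the transition state from being late, and it concluded that the transition state would be central.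

Now the path itself. Unless something else is named, an energy here is an electronic energy at B3LYP-D3(BJ)/def2-SVP in the gas phase, and a barrier is counted from the complex of the two partners. By bond order is meant the Wiberg bond order in the IAO basis, by charge the IAO charge.

The atoms to watch are the pairs O9 and C8, C2 and C1. At 2% of the stretch of the path in which the bonds change the electronic energy at B3LYP-D3(BJ)/def2-SVP in the gas phase is 15.2 kcal/mol above the complex of the two partners, with O9-C8 at 2.41 Å (bond order 0.05), C2-C1 at 2.51 Å (0.08).

How many stages does the path pass through? The blind forecast that the path would run in one stage holds: the path has a single stage.

Where along the stretch does the transition state stand? The transition state lies at 34% of the stretch of the path in which the bonds change. The blind forecast that the transition state would be central does not hold: judged by how far the bond changes have come at the transition state, 25% on average (under 40% early, over 60% late), the transition state is early; the per cent of the stretch says where it lies on the way, which is another measure.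

Do C2-C1 and O9-C8 change together or one after the other? The blind forecast that C2-C1 would change before O9-C8 along the path stays open: the calculation does not settle it.

How high is the transition state? The calculation gives a barrier in electronic energy above the complex of the two partners at ωB97M-V/def2-TZVP//B3LYP-D3(BJ)/def2-SVP in the gas phase that comes to 29.1 kcal/mol. Beside it stands a barrier in electronic energy above the complex of the two partners at B3LYP-D3(BJ)/def2-SVP in the gas phase that comes to 22.8 kcal/mol. The blind forecast of 27.0 kcal/mol for the barrier in electronic energy above the complex of the two partners at B3LYP-D3(BJ)/def2-SVP in the gas phase lies 4.2 kcal/mol over the calculated value.

What do C2-C1 and O9-C8 look like at the close of that stretch? At 100% of the stretch of the path in which the bonds change the electronic energy at B3LYP-D3(BJ)/def2-SVP in the gas phase is 39.1 kcal/mol below the complex of the two partners, with O9-C8 at 1.42 Å (bond order 1.03), C2-C1 at 1.49 Å (1.01).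

The point at 100% of that stretch is not the path's end: its energy stands 21.8 kcal/mol above the minimum at the product end of the path. The step as a whole carries a reaction energy of -60.9 kcal/mol in electronic energy between the minima at the two ends of the path at B3LYP-D3(BJ)/def2-SVP in the gas phase.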